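`CN1[C:2](=[O:1])N[C:9](O)([OH:7])[CH2:4]1`

Reading the drawing from C9: this ring carbon carries two hydroxyl groups, one of them O7-H7, and stands between a ring nitrogen bearing a hydrogen and the methylene carbon C4. The step is `CN1[C:2](=[O:1])N[C:9](O)([OH:7])[CH2:4]1>>CN1[C:2](N[C:9](O)=[O:7])([OH:1])[CH2:4]1`. This step is classed by the bonds that change in it: a carbon-carbon bond forms, a hydrogen-oxygen bond forms, a carbon-carbon bond breaks, a hydrogen-oxygen bond breaks, a carbon-oxygen single bond becomes a double bond and a carbon-oxygen double bond becomes a single bond; the other members are steps that start from one molecule, taken from two public data sets and computed anew, that share this pattern. The class takes in which changing bonds share an atom and leaves out all else in a structure; in size the members go up to 10 non-hydrogen atoms.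

The reactant is a cyclic urea with a five-membered ring. From C4 the ring runs to a nitrogen carrying a methyl group, then to the carbonyl carbon C2 with its oxygen O1, then through the hydrogen-bearing nitrogen to C9. C2 and C9 are therefore linked through that nitrogen, while C2 and C4 are linked through the methyl-bearing one. C9-C4 breaks and C4-C2 forms, handing the methylene carbon from C9 to C2. O7-H7 breaks and O1-H7 forms, handing the hydrogen H7 from O7 to O1. C9-O7 rises to a double bond and C2-O1 drops to a single bond. At the saddle point the reacting atoms C4, C2, O1, H7, O7 and C9 form a ring of six atoms. New in the product `CN1[CH2:4][C:2]1([OH:1])N[C:9](=[O:7])O` is a three-membered ring of C2, C4 and the methyl-bearing nitrogen. C2 now bears a hydroxyl group on O1, and C9, outside the ring, is the carbon of a carbamic acid group with O7 as its carbonyl oxygen.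

Electronic energies in the gas phase, barriers from the minimum at the reactant end of the path; both levels on geometries from B3LYP-D3(BJ)/def2-SVP. From M06-2X/def2-TZVP to ωB97M-V/def2-TZVP this step's barrier goes from 90.7 kcal/mol to 91.0 kcal/mol: by +0.3 kcal/mol. That move has a median of +0.4 kcal/mol in its class (178 steps computed alike) and runs from -0.5 kcal/mol to +2.2 kcal/mol in eight of ten: this step lies inside that span. The class's median move is small, +0.4 kcal/mol, so it is the allowance that counts; for a next step of this class computed alike, add the class's median to its barrier at M06-2X/def2-TZVP and allow 1.8 kcal/mol either way for the barrier at ωB97M-V/def2-TZVP: the sum lay that near in eight of ten or more of the steps counted. 0.3 kcal/mol is this step's miss with nothing added, 0.1 kcal/mol its miss with the median added (90.7 kcal/mol gives 91.1 kcal/mol, against 91.0 kcal/mol at ωB97M-V/def2-TZVP); the second is within the allowance. This step is itself among the 178 steps counted.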